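`N#C[C:5]#[N+:9][O-:8].CO/[CH:7]=[CH:6]/C#N`

Two bonds have to be made in this reaction: C5-C7 forms and O8-C6 forms. No bond of the drawn structures is broken outright. The labelled equation is `N#C[C:5]#[N+:9][O-:8].CO/[CH:7]=[CH:6]/C#N>>CO[C@@H:7]1[C:5](C#N)=[N:9][O:8][C@H:6]1C#N`. One partner, `N#C[C:5]#[N+:9][O-:8]`, is a chain of three reacting atoms, C5, N9 and O8. C5 carries a cyano group, N9 bears a formal positive charge, and O8 at the end of the chain bears a formal negative charge. The other partner, `CO/[CH:7]=[CH:6]/C#N`, offers a carbon-carbon double bond. Its atom C7 carries the methoxy group and its atom C6 carries a cyano group. C5 is joined to C7 and O8 is joined to C6, so a ring closes. The product `CO[C@@H:7]1[C:5](C#N)=[N:9][O:8][C@H:6]1C#N` has a ring of five members, made up of C5, N9, O8, C6 and C7. Within that ring the drawn structures show further changes. C5-N9, drawn triple in the reactant, drops to a double bond. C7-C6 drops to a single bond. The formal charges on N9 and O8 are gone in the product, and C7 and C6 have become stereocentres. At the saddle point the reacting atoms form a ring of five atoms.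

Several questions are open. Does the path pass through an intermediate? Where on the path does the transition state lie? How high is the barrier? How far has each of the two new bonds come at given points of the path?

Two conventions are needed for the walk from the reactant end to the product end. For the energies, what follows is electronic energy at B3LYP-D3(BJ)/def2-SVP in the gas phase wherever nothing else is named, with each barrier counted from the complex of the two partners. For the bonds, by bond order is meant the Wiberg bond order in the IAO basis. On the number of stages, the path runs in one stage.

The two contacts to look at on the reactant side are those between C5 and C7 and between O8 and C6. In the calculation, at 24% of the stretch of the path in which the bonds change the electronic energy at B3LYP-D3(BJ)/def2-SVP in the gas phase is 20.2 kcal/mol above the complex of the two partners, with C5-C7 at 2.22 Å (bond order 0.23), O8-C6 at 2.38 Å (0.15).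

Next comes the top of the profile. According to the computed path, the transition state comes at 34% of the stretch of the path in which the bonds change, and judged by how far the bond changes have come, the transition state is early. The saddle point corresponds to a barrier in electronic energy above the complex of the two partners at B3LYP-D3(BJ)/def2-SVP in the gas phase that comes to 21.3 kcal/mol. A second level on the same geometry yields a barrier in electronic energy above the complex of the two partners at ωB97M-V/def2-TZVP//B3LYP-D3(BJ)/def2-SVP in the gas phase that comes to 23.8 kcal/mol.

Beyond the saddle point the question is where each new bond passes the midpoint of its change. For the carbon-carbon contact, C5-C7 reaches half of its change at 42% of the stretch of the path in which the bonds change. For the oxygen-carbon contact, O8-C6 reaches half of its change at 57% of that stretch.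

What remains is the product end, where the ring atoms stand close to their final distances. There, at 97% of the stretch of the path in which the bonds change the electronic energy at B3LYP-D3(BJ)/def2-SVP in the gas phase is 12.0 kcal/mol below the complex of the two partners, with C5-C7 at 1.55 Å (bond order 0.92), O8-C6 at 1.63 Å (0.81).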